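The reaction as drawn, `C[C:4]#[N+:2][O-:7].CO/[CH:3]=[CH:8]\C>>CO[C@@H:3]1[O:7][N:2]=[C:4](C)[C@@H:8]1C`, places a methyl group on the nitrile carbon, a second methyl group on one alkene carbon and a methoxy group on the other. The step drawn here, read from left to right, is a 1,3-dipolar cycloaddition of a nitrile oxide to an alkene. The nitrile oxide is acetonitrile oxide, `C[C:4]#[N+:2][O-:7]`, and its three reacting atoms form the chain C4, N2, O7. C4 carries the methyl group and is joined to N2 by a triple bond. N2 bears a formal positive charge and is joined by a single bond to O7, which bears a formal negative charge and has no other neighbour. The alkene, `CO/[CH:3]=[CH:8]\C`, is an enol ether with its double bond between C3 and C8. C3 carries one hydrogen and, through its oxygen, the methoxy group; C8 carries one hydrogen and the methyl group. As drawn, the methoxy and methyl groups stand cis across C8-C3. The two ends of the chain pair with the two alkene carbons: C4 with C8, and O7 with C3. Two bonds form, C4-C8 and O7-C3. C8-C3 drops to a single bond. C4-N2, a triple bond on the left of the arrow, is drawn as a double bond on the right. N2-O7 is drawn as a single bond on both sides, and the product carries no formal charges. The product has a new ring through O7, N2, C4, C8 and C3, in which C3 bears the methoxy group and O7, C8 bears the methyl group and C4, and C4 keeps its own methyl group. C3 and C8 are both drawn with a defined configuration. Both barriers count from the separated molecules, at B3LYP-D3(BJ)/def2-SVP, with geometries and harmonic frequencies of that level, as ideal gases at 298.15 K and 1 atm each; in this class two molecules meet at the saddle point. Added here are the changes in zero-point energy and thermal enthalpy and the entropy term, which is minus the temperature times the change in entropy. A correction of +13.3 kcal/mol leads from 7.5 kcal/mol in electronic energy to 20.8 kcal/mol in free energy. Two molecules become one unit at the saddle point, so free motion turns into vibration: the entropy term alone comes to +12.9 kcal/mol. In the 1,460 reactions counted for this class the median correction is +13.2 kcal/mol, four in five from +11.6 kcal/mol to +14.5 kcal/mol; here it lies inside that range. Among these reactions a correction of +13.2 kcal/mol brought the electronic barrier to the one in free energy, within a margin of 1.6 kcal/mol, in at least four cases in five. Here: 20.7 kcal/mol by the sum, 20.8 kcal/mol by the calculation: 0.1 kcal/mol apart, inside the margin.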